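Notes to self on the diazo plus alkyne step. The forecaster thought at once of a ring closure through one saddle point, where the diazo unit would add across the triple bond of the other molecule.

What the drawings show, for orientation. Partner A is `CC(=O)[CH:7]=[N+:2]=[N-:6]`, which bears N2, N6 and C7, and partner B is `[CH:5]#[C:9]B(OC)OC`, which bears C5 and C9. The whole step is `CC(=O)[CH:7]=[N+:2]=[N-:6].COB(OC)[C:9]#[CH:5]>>COB(OC)[C:9]1=[CH:5][C@@H:7](C(C)=O)[N:2]=[N:6]1`. C7 carries the acetyl group and C9 carries the boron with its methoxy groups, while C5 is the terminal alkyne carbon. C7-C5 forms and N6-C9 forms, so a ring of five atoms closes, made of C7, N2, N6, C9 and C5. At the saddle point, the arrangement of the acetyl carbonyl group relative to the reacting C7-N2 double bond beside it is labelled s-trans.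

Now the forecaster's reasoning, kept short. The forecaster reasoned that the acetyl group would pull density out of the diazo unit, and that C7 would still keep some nucleophilic character. It reasoned that the boron group would draw density toward C9, and mistakenly inferred that C5 should carry the bigger share of the donating orbital of the alkyne, when such a pull in fact gives C5 the bigger share of the accepting orbital. The forecaster concluded that C5 would be the natural partner for C7. It expected the two new bonds to close unevenly, with the carbon-carbon contact the shorter one and the nitrogen-carbon contact the longer one at the saddle point. On the barrier, the forecaster argued that the s-trans form should leave the acetyl group conjugated and the geometry relaxed. It thought that alkynes would react less readily than alkenes, and that withdrawing groups on both molecules should blunt the polar matching. The forecaster judged that both new contacts would still be long with the ring only partly assembled, so it expected a saddle point roughly midway between the two ends of the path.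

On to the calculation, starting with geometry. For the carbon-carbon contact, the optimised saddle point has C7-C5 measuring 2.06 Å at the transition state. The forecast of 2.25 Å for C7-C5 was 0.19 Å too long. For reference, the finished ring shows C7-C5 measuring 1.49 Å at the product end of the path. The other contact comes out as N6-C9 measuring 2.42 Å at the transition state. On this second distance, the forecast of 2.55 Å for N6-C9 was 0.13 Å too long, which counts as a hit. Its end value is N6-C9 measuring 1.44 Å at the product end of the path.

Next, how the electrons have moved. A convention to keep straight: charges are IAO charges and bond orders are Wiberg bond orders in the IAO basis, at B3LYP-D3(BJ)/def2-SVP. Among the forming bonds, the bond order of C7-C5 at the transition state, 0.40, is larger than that of N6-C9, 0.24. The bonds that only change order stand at a bond order of 1.23 for C7-N2 at the transition state, a bond order of 2.47 for C5-C9 and a bond order of 2.31 for N2-N6, which is drawn as a double bond on both sides and changes only in its computed order. As for the sequence, along the path C7-C5 changes before N6-C9, and along the path the bonds change in one stage. The calculation also assigns a synchronicity of 0.73 at the transition state. Charge flow between the two molecules: partner A has given up 0.11 e of charge at the transition state. On C7 itself the values are -0.27 e on C7 at the reactant end of the path and -0.15 e on C7 at the transition state. The frontier orbitals are worth a line too: the gap from the HOMO of partner A to the LUMO of partner B at B3LYP-D3(BJ)/def2-SVP, 6.5 eV, is larger than the gap from the HOMO of partner B to the LUMO of partner A at B3LYP-D3(BJ)/def2-SVP, 5.5 eV.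

Progress along each bond is the next thing to write down. C7-C5 has covered 39% of the way to its product bond order at the transition state, and N6-C9 has covered 22% of the way to its product bond order. Averaged, the two forming bonds have made 30% of their change in bond order on average. Regarding where the saddle point sits, the blind forecast that the transition state would be central does not hold: this is an early transition state.

Finally the energies. Convention for these notes: unless something else is named, an energy here is an electronic energy at ωB97M-V/def2-TZVP on geometries from B3LYP-D3(BJ)/def2-SVP in the gas phase, and a barrier is counted from the complex of the two partners. Between the two ends, the path has a reaction energy in electronic energy between the minima at the two ends of the path at ωB97M-V/def2-TZVP//B3LYP-D3(BJ)/def2-SVP in the gas phase that comes to -37.9 kcal/mol. The climb to the saddle point is a barrier in electronic energy above the complex of the two partners at ωB97M-V/def2-TZVP//B3LYP-D3(BJ)/def2-SVP in the gas phase that comes to 20.7 kcal/mol. The blind forecast of 20.0 kcal/mol for the barrier in electronic energy above the complex of the two partners at ωB97M-V/def2-TZVP//B3LYP-D3(BJ)/def2-SVP in the gas phase was 0.7 kcal/mol too low, which counts as a hit.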